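Which bonds have to be made and which broken in `CC(C)[C:1](C)=[C:4]=O.FC(F)(F)[CH:6]=[O:8]>>CC(C)[C@:1]1(C)[C:4](=O)[O:8][C@H:6]1C(F)(F)F`? C1-C6 forms, C4-O8 forms, C1-C4 drops to a single bond and C6-O8 drops to a single bond. You will notice that nothing is cut outright: two new bonds appear, and the atoms of the two double bonds stay joined.

Now take the partners in turn. What is `C[C:1](=[C:4]=O)C(C)C`? It is a ketene. C4 is the central carbon, doubly bonded to C1 on one side and to its own oxygen on the other, and C1 carries a methyl group and an isopropyl group. And `[O:8]=[CH:6]C(F)(F)F`? It is an aldehyde, trifluoroacetaldehyde: C6 carries one hydrogen and the trifluoromethyl group, and it is doubly bonded to O8.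

Now walk round the connections with your finger: from C1 to C4, from C4 to O8, from O8 to C6, and from C6 back to C1. The walk closes on itself, so you get a ring. The product is `CC(C)[C@:1]1(C)[C:4](=O)[O:8][C@H:6]1C(F)(F)F`, a four-membered lactone. The oxygen on C4 remains a carbonyl oxygen, and O8 is now the ring oxygen of the ester.

What has happened at the carbons? C1 now holds a methyl group, an isopropyl group, C4 and C6, four different substituents. C6 holds a hydrogen, the trifluoromethyl group, O8 and C1, again four different substituents. Both are stereocentres, and the product is drawn with one defined configuration at each. Every atom of the two partners is still there in the product: the step joins two molecules into one and sheds nothing.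

Between the complex of the two partners and this lactone stands one saddle point. How high is it?

No structure was relaxed in a solvent: each number there rests on single points at the gas-phase geometries and is set against the gas phase; energies are electronic, at B3LYP-D3(BJ)/def2-SVP, the barrier counted from the complex of the two partners; 0.5 kcal/mol or less counts as about the same. For this step the calculation finds a barrier of 25.0 kcal/mol in the gas phase. With the conductor-like model, acetonitrile lowers the barrier by 3.4 kcal/mol; toluene lowers it by 1.8 kcal/mol. With SMD, acetonitrile lowers the barrier by 3.0 kcal/mol; toluene lowers it by 1.2 kcal/mol. Between the conductor-like model and SMD the barrier differs most for toluene: by 0.6 kcal/mol, SMD's being the higher. By charge is meant the IAO charge. The labelled atoms are C1 and C4 of the ketene and C6 and O8 of the aldehyde, and at them C1-C6 forms, C4-O8 forms, C1-C4 drops to a single bond and C6-O8 drops to a single bond. Signs aside, the labelled atoms bear 0.19 e more charge at the transition state than at the reactant end of the path. Take 100 steps computed alike whose labelled atoms bear over 0.10 e more charge, signs aside, at the transition state: acetonitrile in the conductor-like model lowers the barrier in 71 of them, leaves it about the same in 20 and raises it in 9; this step is among the 71 with the lower barrier; in SMD acetonitrile lowers this step's barrier.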